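How far apart do two kinds of calculation put the barrier of this step, and what do I allow for on another step of its kind?

Let us begin with what sits on the reacting atoms in the drawing: `N[O:5][CH2:9][NH:8][CH:7]=O>>[NH:8]=[CH2:9].N[O:5][CH:7]=O`. Its class: steps of two public data sets, computed anew, in which bonds between the same elements form, break and change their order in the same pattern.

The reactant is one open chain of six heavy atoms, with no ring and no formal charge. Read it from the amino end. The amino group sits on O5, and its bond to O5 stands unchanged on both sides of the arrow. O5 is joined to the methylene carbon C9, which bears two hydrogens. C9 is joined to N8, so C9 has an oxygen on one side and a nitrogen on the other. N8 bears one hydrogen and the formyl group, which makes it an amide nitrogen. The formyl carbon is C7, and it bears one hydrogen and a doubly bonded oxygen. That carbonyl group also stands unchanged on both sides of the arrow.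

Now for the bonds that change. One bond forms and two bonds break. C7-O5 forms, N8-C7 breaks, and C9-O5 breaks. C9-N8 rises to a double bond. At the saddle point, the reacting atoms C7, N8, C9 and O5 form a ring of four atoms.

The single reactant gives two neutral molecules. One is the imine `C=N`, whose new feature is its double bond. The other is `N[O:5][CH:7]=O`, in which O5 now bears the formyl group beside its amino group.

Barriers from the minimum at the reactant end of the path, in electronic energy, in the gas phase, on geometries optimised at B3LYP-D3(BJ)/def2-SVP. This step's barrier reads 60.2 kcal/mol at B3LYP/def2-SVP and 59.2 kcal/mol at B3LYP-D3(BJ)/def2-SVP, a move by -1.0 kcal/mol. In its class, 143 steps computed alike, the same change comes to -0.3 kcal/mol in the median and to between -1.0 kcal/mol and +0.3 kcal/mol in eight of ten: this step lies at the lower edge of that span. Between B3LYP/def2-SVP and B3LYP-D3(BJ)/def2-SVP the class's median move is small, -0.3 kcal/mol: on a next step of this class computed alike it is the allowance that counts: 0.7 kcal/mol around the barrier at B3LYP/def2-SVP with the median added, as in eight of ten or more of these steps. On this step itself 60.2 kcal/mol with the median added gives 59.9 kcal/mol, 0.7 kcal/mol from the 59.2 kcal/mol at B3LYP-D3(BJ)/def2-SVP: within that allowance; taken as it is, the barrier at B3LYP/def2-SVP misses that at B3LYP-D3(BJ)/def2-SVP by 1.0 kcal/mol; this step is one of the 143 steps counted.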